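Read as drawn, the dipole `C/[N+:7]([CH2-:4])=[CH:1]/C` has two carbon ends, one on either side of N7. C1 carries a methyl group and one hydrogen, C4 is a bare methylene end, and N7 itself bears a methyl group. The formal positive charge stands on N7 and the formal negative charge on C4, with a double bond drawn between C1 and N7. The partner `CS[C:3]#[CH:9]` is a terminal alkyne: C3 bears the methylthio group and C9 bears one hydrogen. Each end of the dipole can meet either alkyne carbon, and two pairings exist.

The substituted carbon at unsubstituted carbon path is drawn as `C/[N+:7]([CH2-:4])=[CH:1]/C.CS[C:3]#[CH:9]>>CS[C:3]1=[CH:9][C@H:1](C)[N:7](C)[CH2:4]1`: C1-C9 forms and C4-C3 forms, giving `CSC1=C[C@H](C)N(C)C1`. The substituted carbon at substituted carbon path is drawn as `C/[N+:7]([CH2-:4])=[CH:1]/C.CS[C:3]#[CH:9]>>CS[C:3]1=[CH:9][CH2:4][N:7](C)[C@H:1]1C`: C1-C3 forms and C4-C9 forms, giving `CS[C:3]1=[CH:9][CH2:4][N:7](C)[C@H:1]1C`, where the methyl-bearing C1 is bonded directly to the sulfur-bearing C3. Both products are rings of five atoms that contain N7, and C3 and C9 stay joined by a double bond in each. Two bonds form on each path, and the difference between the paths lies in which alkyne carbon meets which end of the dipole.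

The forecaster reasoned that donation from the ends of the dipole into the alkyne would govern the reaction. C4 should be the more exposed and more nucleophilic end, and the methyl group on C1 should spread the charge at its end. Sulfur should push electron density onto C9 and should leave C3 as the accepting carbon. The forecaster reasoned that a bond from C1 to C3 would force the methyl group against the methylthio group and that C4 would then be paired with the electron-rich C9. The forecaster expected that the substituted carbon at unsubstituted carbon path would have the lower barrier.

Unless the sentence names something else, read every energy as electronic energy at ωB97M-V/def2-TZVP on geometries from B3LYP-D3(BJ)/def2-SVP in the gas phase and every barrier as measured from the separated molecules. On the two barriers, the blind forecast that the substituted carbon at unsubstituted carbon path would have the lower barrier does not hold: the barrier in electronic energy above the separated molecules at ωB97M-V/def2-TZVP//B3LYP-D3(BJ)/def2-SVP in the gas phase on the substituted carbon at unsubstituted carbon path, -2.1 kcal/mol, and that on the substituted carbon at substituted carbon path, -2.8 kcal/mol, are about the same. As a gap, the barrier in electronic energy above the separated molecules at ωB97M-V/def2-TZVP//B3LYP-D3(BJ)/def2-SVP in the gas phase of the substituted carbon at substituted carbon path and that of the substituted carbon at unsubstituted carbon path lie 0.7 kcal/mol apart, which counts as about the same. The substituted carbon at substituted carbon path and the substituted carbon at unsubstituted carbon path lie too close to name a winner.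

The next question concerns the structures of the two transition states. Bond orders are Wiberg bond orders in the IAO basis, at B3LYP-D3(BJ)/def2-SVP. Take the pairing that leads to `CS[C:3]1=[CH:9][C@H:1](C)[N:7](C)[CH2:4]1`: C1-C9 stands at 18% of its change in bond order at the transition state of the substituted carbon at unsubstituted carbon path, and C4-C3 stands at 15% of its change in bond order. The pairing that leads to `CS[C:3]1=[CH:9][CH2:4][N:7](C)[C@H:1]1C` has its own two values: C1-C3 stands at 13% of its change in bond order at the transition state of the substituted carbon at substituted carbon path, and C4-C9 stands at 19% of its change in bond order. Set side by side, the mean share of their change in bond order that the two forming bonds have made at the transition state of the substituted carbon at unsubstituted carbon path, 16%, and that at the transition state of the substituted carbon at substituted carbon path, 16%, are about the same. On the position of these saddle points along the reaction coordinate, the transition state is early in both paths. Another measure sets the two forming bonds of a path against each other, and here the synchronicity at the transition state of the substituted carbon at unsubstituted carbon path, 0.88, is larger than that at the transition state of the substituted carbon at substituted carbon path, 0.82.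

Turning to the products, the reaction energy in electronic energy between the separate, relaxed molecules of the two sides at ωB97M-V/def2-TZVP//B3LYP-D3(BJ)/def2-SVP in the gas phase on the substituted carbon at unsubstituted carbon path, -87.7 kcal/mol, and that on the substituted carbon at substituted carbon path, -87.9 kcal/mol, are about the same. A final look goes to the barriers from the geometry calculations, where the barrier in electronic energy above the separated molecules at B3LYP-D3(BJ)/def2-SVP in the gas phase on the substituted carbon at unsubstituted carbon path, -5.1 kcal/mol, and that on the substituted carbon at substituted carbon path, -5.8 kcal/mol, are about the same.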